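`O=[N+]([O-])c1ccc(/[CH:8]=[CH:4]\[O:5][CH2:6][CH:7]=[CH2:1])cc1`

C8-C1 has to be made and O5-C6 has to be broken in `O=[N+]([O-])c1ccc(/[CH:8]=[CH:4]\[O:5][CH2:6][CH:7]=[CH2:1])cc1>>O=[N+]([O-])c1ccc([C@H:8]([CH2:1][CH:7]=[CH2:6])[CH:4]=[O:5])cc1`. Which atoms carry the change? Walk along the chain of the reactant, starting at the nitrophenyl ring: C8 carries that ring and is double-bonded to C4, C4 is joined to O5, O5 to C6, C6 to C7, and C7 is double-bonded to C1. So the two ends of the chain, C8 and C1, are the atoms that meet, and the link in the middle, O5-C6, is the one that goes. What becomes of the rest? Read the product: C4-O5 rises to a double bond, C8-C4 drops to a single bond, C6-C7 rises to a double bond, and C7-C1 drops to a single bond.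

The step drawn here, read from left to right, is a Claisen-type [3,3]-sigmatropic rearrangement of an allyl vinyl or allyl aryl ether, sulfide or amine.

The saddle point of this step and the minima on both sides were optimised at B3LYP-D3(BJ)/def2-SVP. At that saddle point the reacting atoms form a ring of six atoms, in a boat shape. Every other level you meet here is a single point on those geometries. How high is the barrier, then? How far does its number differ from one level to the next? And what of the reaction energy?

One convention comes first: unless something else is named, barriers are counted from the reactant at its lowest located minimum and given in electronic energy, in the gas phase, at B3LYP-D3(BJ)/def2-SVP. The calculation opens with a barrier that comes to 30.0 kcal/mol in electronic energy above the reactant at its lowest located minimum at B3LYP-D3(BJ)/def2-SVP in the gas phase. A single point on the same geometries gives a barrier that comes to 34.2 kcal/mol in electronic energy above the reactant at its lowest located minimum at PBE0-D3(BJ)/def2-SVP//B3LYP-D3(BJ)/def2-SVP in the gas phase. Three single points remain, and the next of them brings a barrier that comes to 37.8 kcal/mol in electronic energy above the reactant at its lowest located minimum at ωB97X-D/def2-SVP//B3LYP-D3(BJ)/def2-SVP in the gas phase. The one after it yields a barrier that comes to 36.4 kcal/mol in electronic energy above the reactant at its lowest located minimum at ωB97X-D/def2-TZVP//B3LYP-D3(BJ)/def2-SVP in the gas phase. The third of these delivers a barrier that comes to 35.0 kcal/mol in electronic energy above the reactant at its lowest located minimum at ωB97X-D/6-311+G(d,p)//B3LYP-D3(BJ)/def2-SVP in the gas phase.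

Now go to the other end of the path: where does the product lie against the reactant? You begin with a reaction energy of -10.4 kcal/mol in electronic energy between the reactant and the product, each at its lowest located minimum at B3LYP-D3(BJ)/def2-SVP in the gas phase. The next single point returns a reaction energy of -11.7 kcal/mol in electronic energy between the reactant and the product, each at its lowest located minimum at PBE0-D3(BJ)/def2-SVP//B3LYP-D3(BJ)/def2-SVP in the gas phase. Then you read a reaction energy of -13.8 kcal/mol in electronic energy between the reactant and the product, each at its lowest located minimum at ωB97X-D/def2-SVP//B3LYP-D3(BJ)/def2-SVP in the gas phase. The following one has a reaction energy of -14.0 kcal/mol in electronic energy between the reactant and the product, each at its lowest located minimum at ωB97X-D/def2-TZVP//B3LYP-D3(BJ)/def2-SVP in the gas phase. The series closes with a reaction energy of -15.3 kcal/mol in electronic energy between the reactant and the product, each at its lowest located minimum at ωB97X-D/6-311+G(d,p)//B3LYP-D3(BJ)/def2-SVP in the gas phase.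

Back to the barrier, then, and hold each number beside the one you began with. What is the shift, level by level, in the same order? Going from B3LYP-D3(BJ)/def2-SVP to PBE0-D3(BJ)/def2-SVP//B3LYP-D3(BJ)/def2-SVP, in electronic energy in the gas phase, raises the barrier, counted from the reactant at its lowest located minimum, by 4.2 kcal/mol. Take the next one: going from B3LYP-D3(BJ)/def2-SVP to ωB97X-D/def2-SVP//B3LYP-D3(BJ)/def2-SVP, in electronic energy in the gas phase, raises the barrier, counted from the reactant at its lowest located minimum, by 7.8 kcal/mol. On to the one after that: going from B3LYP-D3(BJ)/def2-SVP to ωB97X-D/def2-TZVP//B3LYP-D3(BJ)/def2-SVP, in electronic energy in the gas phase, raises the barrier, counted from the reactant at its lowest located minimum, by 6.4 kcal/mol. And for the final single point, going from B3LYP-D3(BJ)/def2-SVP to ωB97X-D/6-311+G(d,p)//B3LYP-D3(BJ)/def2-SVP, in electronic energy in the gas phase, raises the barrier, counted from the reactant at its lowest located minimum, by 5.0 kcal/mol.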